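`C[N:6](C)[CH2:4][CH2:8][C:3](=O)O`

Let us start with what sits where. N6 carries two methyl groups and is joined to C4. C4 is a methylene joined to a second methylene, C8. C8 is joined to C3, the carbon of the carboxylic acid group, and C3 also bears the two oxygens. On the board the step is `C[N:6](C)[CH2:4][CH2:8][C:3](=O)O>>[CH2:8]=[CH2:4].C[N:6](C)[C:3](=O)O`. So N6-C3 forms, C8-C3 breaks and C4-N6 breaks, while C4-C8 rises to a double bond and leaves as ethylene. The two methyl groups stay on N6, and both oxygens stay on C3. The reacting atoms N6, C4, C8 and C3 make a ring of four atoms at the transition state.

What would one expect from this drawing? The forecaster judged such a closed four-center process to be electronically disfavored. It reasoned that a polarized transition state would find no stabilization around it. The forecaster inferred a figure for the barrier from these two thoughts. The forecaster also reasoned that the lone pair on N6 would add to C3 as amines add to carboxylic acids. It expected a path in two stages, with the N6-C3 bond forming in the early part and the two carbon bonds letting go only after the transition state. It expected C4-N6 to loosen before C8-C3, because a bond to a positive four-coordinate nitrogen should be weaker than a carbon-carbon bond. The forecaster judged that the transition state would be central, roughly midway between reactant and products.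

Now we walk the path. The level is B3LYP-D3(BJ)/def2-SVP in the gas phase and the energies are given in electronic energy, unless something else is named; a barrier is counted from the minimum at the reactant end of the path. Bond orders are Wiberg bond orders in the IAO basis. We begin with N6 and C3. In the calculation, 1% into the stretch of the path in which the bonds change, the electronic energy at B3LYP-D3(BJ)/def2-SVP in the gas phase stands at 14.3 kcal/mol above the minimum at the reactant end of the path; N6-C3 is 2.16 Å long (bond order 0.14), C8-C3 is 1.53 Å long (0.94), C4-N6 is 1.46 Å long (0.98).

Where does the transition state lie? The transition state lies at 66% of the stretch of the path in which the bonds change. The blind forecast that the transition state would be central does not hold: judged by how far the bond changes have come, the transition state is late.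

How high is the saddle point? The calculation gives a barrier of 67.0 kcal/mol in electronic energy above the minimum at the reactant end of the path at B3LYP-D3(BJ)/def2-SVP in the gas phase. Beside it stands a barrier of 69.4 kcal/mol in electronic energy above the minimum at the reactant end of the path at ωB97M-V/def2-TZVP//B3LYP-D3(BJ)/def2-SVP in the gas phase. On the number itself, the blind forecast of 58.0 kcal/mol for the barrier in electronic energy above the minimum at the reactant end of the path at B3LYP-D3(BJ)/def2-SVP in the gas phase lies 9.0 kcal/mol under the calculated value.

We mark N6-C3, C8-C3 and C4-N6 on the path. N6-C3 reaches half of its change at 43% of the stretch of the path in which the bonds change; C8-C3 reaches half of its change at 61% of that stretch; C4-N6 reaches half of its change at 66% of that stretch.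

Do the bonds change together or one after the other? The blind forecast that C4-N6 would change before C8-C3 along the path stays open: the calculation does not settle it. And the profile of the path: the forecast that the path would run in two stages does not hold: the path runs in one stage.

On the far side of the saddle point we look again at C8 and C3, and at C4 and N6. 97% into the stretch of the path in which the bonds change, the electronic energy at B3LYP-D3(BJ)/def2-SVP in the gas phase stands at 34.6 kcal/mol above the minimum at the reactant end of the path; N6-C3 is 1.39 Å long (bond order 1.07), C8-C3 is 2.53 Å long (0.01), C4-N6 is 2.27 Å long (0.06).

The point at 97% of that stretch is not the path's end: its energy stands 27.0 kcal/mol above the minimum at the product end of the path. Last comes a reaction energy in electronic energy between the minima at the two ends of the path at B3LYP-D3(BJ)/def2-SVP in the gas phase that comes to 7.6 kcal/mol.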